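All the forecaster could see were the drawn structures and the bonds that change; it could see no number from the calculation. The reaction as drawn is `N#Cc1cccc([N:9]=[N+:3]=[N-:1])c1.O=C(C(F)(F)F)[CH:5]=[CH2:7]>>N#Cc1cccc([N:9]2[N:3]=[N:1][CH2:7][C@@H:5]2C(=O)C(F)(F)F)c1`. As drawn, from left to right, this step is a 1,3-dipolar cycloaddition of an azide to an alkene. Partner A is `N#Cc1cccc([N:9]=[N+:3]=[N-:1])c1`, which bears N1, N3 and N9, and partner B is `[CH2:7]=[CH:5]C(=O)C(F)(F)F`, which bears C5 and C7.

Reading the drawing is the easy part. N1 is the free end of the azide, and N9 is the nitrogen attached to the benzene ring that also bears the cyano group. C7 is the methylene end of the alkene, and C5 carries the trifluoromethyl ketone. Two bonds form, N9-C5 and N1-C7. The product contains a new five-membered ring. C5-C7 drops to a single bond, and N9-N3 drops to a single bond as well.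

The forecaster reasoned that the trifluoromethyl ketone would draw electrons out of the alkene and leave C7 as its most electron-deficient carbon. It mistook N1 for the nucleophilic end, which in an azide is the substituted nitrogen, here N9, and it expected N1-C7 to be the more advanced of the two new bonds. As part of the same mistake, the forecaster thought that N9 would be the poorer nucleophile because it is conjugated to the ring with the cyano group. The forecaster judged that N9-C5 would be the longer bond at the transition state. The forecaster guessed a distance for each of the two bonds, with N1-C7 expected to be the shorter.

The forecaster inferred an early transition state, since it pictured both forming bonds as still long and the azide as only partly bent. The forecaster thought that the alkene would be strongly activated, and it thought that bending the linear azide would still cost energy. From those two points it guessed a figure for the barrier above the complex.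

Now the computed structure, starting with the distances a chemist would check on a model. The optimised structure has N9-C5 at 2.21 Å at the transition state. The forecast of 2.40 Å for N9-C5 turned out 0.19 Å too long. Next comes N1-C7 at 1.95 Å. The forecast of 2.05 Å for N1-C7 turned out 0.10 Å too long, which counts as a hit. For comparison, the finished molecule has N9-C5 at 1.46 Å at the product end of the path and N1-C7 at 1.48 Å.

Bond orders come next, and by bond order is meant the Wiberg bond order in the IAO basis, by charge the IAO charge, at B3LYP-D3(BJ)/def2-SVP. The two forming bonds show an N9-C5 bond order of 0.29 at the transition state and an N1-C7 bond order of 0.48. Inside the partners, the bonds show a C5-C7 bond order of 1.43, an N9-N3 bond order of 1.40 and an N3-N1 bond order of 2.05. N9-C5 stands at 30% of its change in bond order, and N1-C7 stands at 48% of its change in bond order. On average the two forming bonds stand at 39% of their change in bond order. The structure also has a synchronicity of 0.77 at the transition state. The blind forecast that the transition state would be early holds: this is an early transition state. The path has a single stage.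

A quick look at the frontier orbitals of the two partners comes before the energies. The gap from the HOMO of partner A to the LUMO of partner B at B3LYP-D3(BJ)/def2-SVP, 4.4 eV, is smaller than the gap from the HOMO of partner B to the LUMO of partner A at B3LYP-D3(BJ)/def2-SVP, 5.9 eV.

Then the question any bench chemist asks, which is what the step costs. The level is PBE0-D3(BJ)/def2-TZVP//B3LYP-D3(BJ)/def2-SVP in the gas phase, the energies are given in electronic energy and a barrier is counted from the complex of the two partners, unless something else is named. The price of reshaping each partner is the place to begin: the electronic distortion energy of partner A at B3LYP-D3(BJ)/def2-SVP in the gas phase, 23.5 kcal/mol, is larger than that of partner B, 8.3 kcal/mol. Against that stands an electronic interaction energy of -22.2 kcal/mol between the two distorted partners at the transition state at B3LYP-D3(BJ)/def2-SVP in the gas phase. The 23.5 kcal/mol of electronic energy to distort partner A, the 8.3 kcal/mol of electronic energy to distort partner B and the electronic interaction energy of -22.2 kcal/mol between them add up to the barrier of 9.6 kcal/mol in electronic energy above the separated molecules at B3LYP-D3(BJ)/def2-SVP in the gas phase.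

The step as a whole ends with a -21.2 kcal/mol reaction energy between the minima at the two ends of the path, in electronic energy at PBE0-D3(BJ)/def2-TZVP//B3LYP-D3(BJ)/def2-SVP in the gas phase. For the climb itself, the calculation arrives at a barrier that comes to 17.5 kcal/mol above the complex of the two partners, in electronic energy at PBE0-D3(BJ)/def2-TZVP//B3LYP-D3(BJ)/def2-SVP in the gas phase. The blind forecast of 15.0 kcal/mol for the barrier in electronic energy above the complex of the two partners at PBE0-D3(BJ)/def2-TZVP//B3LYP-D3(BJ)/def2-SVP in the gas phase turned out 2.5 kcal/mol too low.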